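`c1ccc([N+:6](=[CH2:3])[O-:7])cc1.N#CC[CH:2]=[CH2:8]>>N#CC[C@@H:2]1[O:7][N:6](c2ccccc2)[CH2:3][CH2:8]1`

`CC[N+:6](=[CH2:3])[O-:7].N#CC[CH:2]=[CH2:8]>>CC[N:6]1[CH2:3][CH2:8][C@@H:2](CC#N)[O:7]1`

As drawn, from left to right, either reaction is a 1,3-dipolar cycloaddition of a nitrone to an alkene.

One change separates the two drawings: the phenyl member has a phenyl group on N6, and the ethyl member has an ethyl group there. Everything else in the two starting pairs is identical. Each nitrone has a methylene end, C3, double-bonded to the positively charged N6, which also carries the negatively charged O7. The alkene partner is the same molecule in both reactions: C8 is its terminal methylene carbon, C2 is the inner alkene carbon, and C2 carries a cyanomethyl group. The cyano group itself takes part in no bond change.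

Two bonds form in each reaction, C3-C8 and O7-C2. C3-N6 drops to a single bond, and so does C8-C2. Note for later: the varied group sits directly on N6, the middle atom of the dipole. N6 forms no new bond of its own, and its two neighbours in the dipole, C3 and O7, each gain one.

Each product is a neutral five-membered ring, running O7, N6, C3, C8, C2 and closing back on O7. N6 keeps its phenyl or ethyl group, and C2 keeps the cyanomethyl group.

The zero of both barriers is the separated molecules; at 1.0 kcal/mol or less a gap counts as too close to call; the numbers compared are electronic energies in the gas phase; each structure is the one optimised at B3LYP-D3(BJ)/def2-SVP, whatever the level of its energy.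

For the phenyl member the barrier at B3LYP-D3(BJ)/def2-SVP is 2.2 kcal/mol, for the ethyl member it is 5.7 kcal/mol, a gap of 3.5 kcal/mol with the phenyl member as the lower.

At B3LYP-D3(BJ)/def2-TZVP, the phenyl member has a barrier of 7.5 kcal/mol and the ethyl member one of 10.6 kcal/mol; between the two lies a gap of 3.1 kcal/mol, the phenyl member being the lower.

The barriers move by +5.3 kcal/mol for the phenyl member and by +4.9 kcal/mol for the ethyl member between B3LYP-D3(BJ)/def2-SVP and B3LYP-D3(BJ)/def2-TZVP; the ethyl member's barrier less the phenyl member's makes a gap of +3.5 kcal/mol before the change and of +3.1 kcal/mol after, a move of 0.4 kcal/mol.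

Among 211 counted pairs that 286 reactions of the class form, 5.3 kcal/mol is the median size of a barrier's move and 0.4 kcal/mol that of a gap's; eight of ten gaps move by 1.0 kcal/mol or less; where the gap is called at B3LYP-D3(BJ)/def2-SVP, in 136 pairs, the order holds at B3LYP-D3(BJ)/def2-TZVP in 117, turns in 2 and is too close to call in 17; this pair is one of those counted.

If a further pair of this class is in question, the estimate of the gap at B3LYP-D3(BJ)/def2-TZVP is the gap at B3LYP-D3(BJ)/def2-SVP, to within 1.0 kcal/mol in eight cases of ten; a single barrier is another matter: its median move, 5.3 kcal/mol, is at least twice the gap's, 0.4 kcal/mol; these numbers leave aside how near either level comes to the truth.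

This pair's own move of the gap, 0.4 kcal/mol, lies within the 1.0 kcal/mol that covers eight cases of ten; the phenyl member has the lower barrier at B3LYP-D3(BJ)/def2-SVP and at B3LYP-D3(BJ)/def2-TZVP alike: the order holds.

How often such an estimate holds was counted on some computed cases of the class; for further cases it may hold less often.

The members are compared by their endo transition states, and the exo ones are left out.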